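The six-membered ring of `Brc1ccc([C:4]2=[CH:5][CH2:11][CH:8]=[CH:6][CH2:7]2)cc1` carries a para-bromophenyl group on C4, and C4 is doubly bonded to C5. The second double bond of the ring joins C6 and C8. Between these two double bonds stand the two saturated ring carbons: C7, bonded to C4 and C6, and C11, bonded to C5 and C8. Each bears a hydrogen that leaves, H7 on C7 and H11 on C11. As drawn, from left to right, this step is a loss of dihydrogen from a cyclohexa-1,4-diene to an arene. Two bonds break, C7-H7 and H11-C11, and one forms, H11-H7, which departs as `[H][H]`. The six ring carbons end up in an arene ring of `Brc1ccc(-[c:4]2[cH:5][cH:11][cH:8][cH:6][cH:7]2)cc1`, attached through C4 to the para-bromophenyl ring.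

The saddle point of this step and the minima on both sides were optimised at B3LYP-D3(BJ)/def2-SVP in the gas phase; every other level named here is a single point on those geometries. How high is the barrier to the loss of H7 and H11? And what does each change of level do to that number? Energies are given in electronic energy at B3LYP-D3(BJ)/def2-SVP in the gas phase, unless something else is named, and a barrier is counted from the reactant at its lowest located minimum.

The first change keeps the functional of the optimisation and replaces the basis set. Set against B3LYP-D3(BJ)/def2-SVP, B3LYP-D3(BJ)/def2-TZVP//B3LYP-D3(BJ)/def2-SVP moves the barrier, counted from the reactant at its lowest located minimum, by 0.2 kcal/mol, which counts as about the same, both in electronic energy in the gas phase. The next two levels share another functional and differ from each other in basis set. With the first of these, set against B3LYP-D3(BJ)/def2-SVP, M06-2X/6-31G(d)//B3LYP-D3(BJ)/def2-SVP raises the barrier, counted from the reactant at its lowest located minimum, by 5.4 kcal/mol, both in electronic energy in the gas phase. With the second, set against B3LYP-D3(BJ)/def2-SVP, M06-2X/def2-TZVP//B3LYP-D3(BJ)/def2-SVP raises the barrier, counted from the reactant at its lowest located minimum, by 4.1 kcal/mol, both in electronic energy in the gas phase. A third functional comes next, on the basis set of the optimisation. Set against B3LYP-D3(BJ)/def2-SVP, PBE0-D3(BJ)/def2-SVP//B3LYP-D3(BJ)/def2-SVP moves the barrier, counted from the reactant at its lowest located minimum, by 0.1 kcal/mol, which counts as about the same, both in electronic energy in the gas phase. A fourth functional closes the series, on the basis set of the first change. Set against B3LYP-D3(BJ)/def2-SVP, ωB97X-D/def2-TZVP//B3LYP-D3(BJ)/def2-SVP raises the barrier, counted from the reactant at its lowest located minimum, by 5.0 kcal/mol, both in electronic energy in the gas phase. What, then, are the barriers themselves, level by level? In the calculation, on the geometries optimised at B3LYP-D3(BJ)/def2-SVP, the saddle point's and those of the minima on both sides, the barrier in electronic energy above the reactant at its lowest located minimum in the gas phase comes to 46.0 kcal/mol at B3LYP-D3(BJ)/def2-SVP, 46.3 kcal/mol at B3LYP-D3(BJ)/def2-TZVP, 51.4 kcal/mol at M06-2X/6-31G(d), 50.2 kcal/mol at M06-2X/def2-TZVP, 46.1 kcal/mol at PBE0-D3(BJ)/def2-SVP and 51.0 kcal/mol at ωB97X-D/def2-TZVP.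

What separates `Brc1ccc(C2=CCC=CC2)cc1` from `Brc1ccc(-c2ccccc2)cc1` and `[H][H]` in energy? The calculation assigns the step a -1.7 kcal/mol reaction energy in electronic energy between the separate, relaxed molecules of the two sides at B3LYP-D3(BJ)/def2-SVP in the gas phase. Next in the sequence stands a -3.8 kcal/mol reaction energy in electronic energy between the separate, relaxed molecules of the two sides at B3LYP-D3(BJ)/def2-TZVP//B3LYP-D3(BJ)/def2-SVP in the gas phase. The following two entries are a 1.1 kcal/mol reaction energy in electronic energy between the separate, relaxed molecules of the two sides at M06-2X/6-31G(d)//B3LYP-D3(BJ)/def2-SVP in the gas phase and a -0.7 kcal/mol reaction energy in electronic energy between the separate, relaxed molecules of the two sides at M06-2X/def2-TZVP//B3LYP-D3(BJ)/def2-SVP in the gas phase. The series ends with a 3.0 kcal/mol reaction energy in electronic energy between the separate, relaxed molecules of the two sides at PBE0-D3(BJ)/def2-SVP//B3LYP-D3(BJ)/def2-SVP in the gas phase and a 1.0 kcal/mol reaction energy in electronic energy between the separate, relaxed molecules of the two sides at ωB97X-D/def2-TZVP//B3LYP-D3(BJ)/def2-SVP in the gas phase.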